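`COCC[S:1]C.C1C[CH:8]([Cl:4])C1`

Sulfur S1 carries two carbon groups: a methyl group and a two-carbon chain that ends in a methoxy group. The second molecule has a ring of four carbons. C8, a member of that ring, bears Cl4 and one hydrogen. The reaction as drawn is `COCC[S:1]C.C1C[CH:8]([Cl:4])C1>>COCC[S@+:1](C)[CH:8]1CCC1.[Cl-:4]`. The step drawn here, read from left to right, is a bimolecular alkylation of a sulfide by an alkyl halide to a sulfonium salt. S1-C8 forms and C8-Cl4 breaks in the same step. On the right, the sulfur carries three carbon groups and a formal positive charge, and the chlorine stands alone as chloride.

A sceptic who is told "the barrier" of this step has to ask several things. Which kind of energy is meant? Counted from where? At which level of theory? How far apart do the answers lie for one and the same saddle point? A convention has to come first: energies are given in electronic energy at ωB97M-V/def2-TZVP//B3LYP-D3(BJ)/ma-def2-SVP (with p functions on hydrogen) in a conductor-like polarizable continuum model of acetonitrile, unless something else is named, and a barrier is counted from the separated molecules; the geometries were optimised in that medium too.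

What, then, is the bare figure? The calculation finds a 27.5 kcal/mol barrier in electronic energy above the separated molecules at ωB97M-V/def2-TZVP//B3LYP-D3(BJ)/ma-def2-SVP (with p functions on hydrogen) in a conductor-like polarizable continuum model of acetonitrile. That number treats the nuclei as standing still, and a careful reader asks what the vibrations contribute. Next in line comes a 26.9 kcal/mol barrier in electronic energy with zero-point energy above the separated molecules at ωB97M-V/def2-TZVP//B3LYP-D3(BJ)/ma-def2-SVP (with p functions on hydrogen) in a conductor-like polarizable continuum model of acetonitrile. What about the thermal terms? The saddle point then stands at a 27.4 kcal/mol barrier in enthalpy above the separated molecules at ωB97M-V/def2-TZVP//B3LYP-D3(BJ)/ma-def2-SVP (with p functions on hydrogen) in a conductor-like polarizable continuum model of acetonitrile. And the free energy? Here the computed answer is a 37.4 kcal/mol barrier in free energy (harmonic, 1 atm) above the separated molecules at ωB97M-V/def2-TZVP//B3LYP-D3(BJ)/ma-def2-SVP (with p functions on hydrogen) in a conductor-like polarizable continuum model of acetonitrile.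

Soft vibrations raise a further question, since they can be treated in another way. The treatment of low modes after Grimme gives each vibration an entropy between that of a harmonic oscillator and that of a free rotor, closer to the rotor the softer the vibration, while zero-point energy and enthalpy stay harmonic. Applied to this saddle point, it yields a 39.1 kcal/mol barrier in free energy (low modes after Grimme, 1 atm) above the separated molecules at ωB97M-V/def2-TZVP//B3LYP-D3(BJ)/ma-def2-SVP (with p functions on hydrogen) in a conductor-like polarizable continuum model of acetonitrile.

Which standard state is meant? That still has to be named. The same saddle point has a 35.5 kcal/mol barrier in free energy (harmonic, 1 M) above the separated molecules at ωB97M-V/def2-TZVP//B3LYP-D3(BJ)/ma-def2-SVP (with p functions on hydrogen) in a conductor-like polarizable continuum model of acetonitrile. Beside it stands a 37.2 kcal/mol barrier in free energy (low modes after Grimme, 1 M) above the separated molecules at ωB97M-V/def2-TZVP//B3LYP-D3(BJ)/ma-def2-SVP (with p functions on hydrogen) in a conductor-like polarizable continuum model of acetonitrile.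

One doubt remains: what happens when the structures stay and only the method and basis set are exchanged? The barrier in electronic energy above the separated molecules in a conductor-like polarizable continuum model of acetonitrile, always with the saddle point and the minima on both sides as optimised at B3LYP-D3(BJ)/ma-def2-SVP (with p functions on hydrogen), comes to 17.9 kcal/mol at B3LYP-D3(BJ)/ma-def2-SVP (with p functions on hydrogen), 21.2 kcal/mol at B3LYP-D3(BJ)/def2-TZVP, 25.7 kcal/mol at PBE0-D3(BJ)/def2-TZVP and 27.5 kcal/mol at ωB97M-V/def2-TZVP.

And where does the step lead? The step has a -1.5 kcal/mol reaction energy in electronic energy between the minima at the two ends of the path at ωB97M-V/def2-TZVP//B3LYP-D3(BJ)/ma-def2-SVP (with p functions on hydrogen) in a conductor-like polarizable continuum model of acetonitrile. The calculation also gives a -5.4 kcal/mol reaction energy in electronic energy between the minima at the two ends of the path at B3LYP-D3(BJ)/ma-def2-SVP (with p functions on hydrogen) in a conductor-like polarizable continuum model of acetonitrile.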